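`FC(F)(F)[C:3]#[N+:2][O-:7].CC/[CH:9]=[CH:8]/[N+](=O)[O-]>>CC[C@H:9]1[O:7][N:2]=[C:3](C(F)(F)F)[C@@H:8]1[N+](=O)[O-]`

`FC(F)(F)[C:3]#[N+:2][O-:7].O=[N+]([O-])/[CH:8]=[CH:9]/C1CC1>>O=[N+]([O-])[C@@H:8]1[C:3](C(F)(F)F)=[N:2][O:7][C@H:9]1C1CC1`

One class holds both reactions shown: taken from left to right as drawn, either one is a 1,3-dipolar cycloaddition of a nitrile oxide to an alkene.

The group on C9 is the single change between the two reactions: an ethyl group in the ethyl member, a cyclopropyl group in the cyclopropyl member. On the left-hand side of each reaction stand two separate molecules. One is the nitrile oxide, the same in both members: C3 carries a trifluoromethyl group and is triply bonded to N2, and N2, with a positive formal charge, is bonded to O7, with a negative formal charge. The other is an alkene with the double bond C8-C9, a nitro group on C8 and the varied group on C9. On the right-hand side of each reaction stands one molecule, built around a ring of five atoms in the sequence O7, N2, C3, C8, C9. Two bonds of this ring are absent from the left-hand side: C3-C8 and O7-C9 are new bonds. C3-N2 drops to a double bond, and C8-C9 drops to a single bond. The formal charges on N2 and O7 are gone. In both members the varied group sits directly on C9, an atom whose bonds change: on the left-hand side on a carbon of the alkene double bond, on the right-hand side on the ring carbon joined to O7 and C8.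

The four reaction energies are electronic energies, computed for the gas phase; reaction energies are ranked with their signs, the more negative being the lower, and not ranked at 1.0 kcal/mol or less apart; reactants and products keep the structures optimised at B3LYP-D3(BJ)/def2-SVP, at whichever level their energy is computed; for both members the reaction energy is taken between the separate, relaxed molecules of the two sides, right-hand side less left-hand side. Taken at B3LYP/def2-SVP, the reaction energy is -39.2 kcal/mol in the ethyl member's case and -36.8 kcal/mol in the cyclopropyl member's: a difference of 2.4 kcal/mol, and the ethyl member lies lower. The ethyl member's reaction energy at B3LYP-D3(BJ)/def2-SVP amounts to -46.2 kcal/mol, the cyclopropyl member's to -43.9 kcal/mol; the difference comes to 2.3 kcal/mol, and the lower value belongs to the ethyl member. The difference, the cyclopropyl member's reaction energy less the ethyl member's, is what a formal exchange would cost or give: the cyclopropyl member's reaction forwards together with the ethyl member's backwards. The step from B3LYP/def2-SVP to B3LYP-D3(BJ)/def2-SVP changes the reaction energy of the ethyl member by -7.0 kcal/mol and that of the cyclopropyl member by -7.1 kcal/mol; the difference was +2.4 kcal/mol and becomes +2.3 kcal/mol: a change of 0.1 kcal/mol. Within the class (865 counted pairs from 961 reactions), this change of level shifts a reaction energy by 7.4 kcal/mol and the difference within a pair by 0.6 kcal/mol, median sizes; in eight pairs out of ten the difference changes by at most 1.3 kcal/mol; ranking is possible at B3LYP/def2-SVP for 597 pairs: at B3LYP-D3(BJ)/def2-SVP the ranking comes out the same in 528, opposite in 8, too close to call in 61; that count includes this pair. On a further pair from this class, the difference at B3LYP/def2-SVP serves as the estimate at B3LYP-D3(BJ)/def2-SVP, to within 1.3 kcal/mol eight times out of ten; the lower member stays the lower in 528 of 597 pairs that can be ranked; single reaction energies are shifted at least twice as much, 7.4 kcal/mol against 0.6 kcal/mol in the median; whether either level is right in itself, these counts do not say. Carried over unchanged, this pair's difference would be off by 0.1 kcal/mol, within the 1.3 kcal/mol allowed; and the ethyl member keeps the lower reaction energy from B3LYP/def2-SVP to B3LYP-D3(BJ)/def2-SVP.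

How often such an estimate holds was counted on some computed cases of the class; for further cases it may hold less often.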